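`C[C:6]1=[N+:9]([O-:3])CCC1.CC[C:4]#[C:7]C>>CC[C:4]1=[C:7](C)[C@@:6]2(C)CCC[N:9]2[O:3]1`

`C[C:6]1=[N+:9]([O-:3])CCC1.C[C:7]#[C:4]CO>>C[C@@:6]12CCC[N:9]1[O:3][C:4](CO)=[C:7]2C`

Taken from left to right as drawn, each of the two reactions is a 1,3-dipolar cycloaddition of a nitrone to an alkyne.

The one change between the two structures is the group on C4: an ethyl group in the ethyl member, a hydroxymethyl group in the hydroxymethyl member, the two differing by a hydroxyl in place of the end methyl of the chain. On the left-hand side of each reaction stand two separate molecules. One is the same nitrone in both, a five-membered ring holding C6 and N9, with a methyl group on C6, O3 on N9, a positive formal charge on N9 and a negative one on O3. The other is an alkyne with a triple bond between C4 and C7 and a methyl group on C7. On the right-hand side stands a single molecule, with two five-membered rings sharing C6-N9. Two bonds are new there, C6-C7 and O3-C4, and they close the ring of C6, C7, C4, O3 and N9. C6-N9 drops to a single bond, C7-C4 drops to a double bond, and the formal charges on N9 and O3 are gone. The changed group sits directly on C4, an atom whose bonds change: on an alkyne carbon on the left, on the ring carbon bound to O3 on the right. Its hydroxyl oxygen stands two bonds from C4.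

The four reaction energies are electronic energies, computed for the gas phase; structures are not part of the comparison: reactants and products are those optimised at B3LYP-D3(BJ)/def2-SVP for both levels; either member's reaction energy is a difference between the separate, relaxed molecules of the two sides: right-hand side less left-hand side; reaction energies are ranked with their signs, the more negative being the lower, and not ranked at 1.0 kcal/mol or less apart.

The ethyl member has a reaction energy of -42.5 kcal/mol at M06-2X/def2-TZVP, the hydroxymethyl member one of -43.8 kcal/mol; the hydroxymethyl member's reaction energy is the lower of the two, by 1.3 kcal/mol.

For the reaction energy at ωB97M-V/def2-TZVP the calculation returns -46.5 kcal/mol for the ethyl member and -47.6 kcal/mol for the hydroxymethyl member; the two differ by 1.1 kcal/mol, with the hydroxymethyl member the lower.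

The difference, the hydroxymethyl member's reaction energy less the ethyl member's, is itself a reaction energy: that of a formal exchange, the hydroxymethyl member's reaction run forwards and the ethyl member's run backwards.

Putting ωB97M-V/def2-TZVP in place of M06-2X/def2-TZVP shifts the ethyl member's reaction energy by -4.0 kcal/mol and the hydroxymethyl member's by -3.8 kcal/mol; the difference reads -1.3 kcal/mol at M06-2X/def2-TZVP and -1.1 kcal/mol at ωB97M-V/def2-TZVP and so changes by 0.2 kcal/mol.

From 451 reactions of this class 474 pairs were formed and counted: signs aside, the median is 2.8 kcal/mol for a reaction energy's shift and 0.3 kcal/mol for a difference's change, and 0.6 kcal/mol bounds the change in eight pairs out of ten; a lower member is named at M06-2X/def2-TZVP in 319 pairs; at ωB97M-V/def2-TZVP that member stays lower in 298, gives way in none, and the call is too close in 21; this pair is one of the pairs counted for the class.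

On a further pair from this class, the difference at M06-2X/def2-TZVP is kept as the estimate at ωB97M-V/def2-TZVP, with 0.6 kcal/mol either way covering eight cases out of ten; the lower member stays the lower in 298 of 319 pairs that can be ranked; a difference changes by 0.3 kcal/mol in the median, a reaction energy on its own shifts by 2.8 kcal/mol: at least twice as much; agreement between the two settings is counted; the accuracy of either level is a separate matter.

The rule, applied to this pair, misses by 0.2 kcal/mol, within the 0.6 kcal/mol allowed; and the hydroxymethyl member keeps the lower reaction energy from M06-2X/def2-TZVP to ωB97M-V/def2-TZVP.

How often such an estimate holds was counted on some computed cases of the class; for further cases it may hold less often.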